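`O=Cc1cccc([C:2]#[N+:1][S-:9])c1.CO[CH:3]=[CH2:4]>>CO[C@H:3]1[C:2](c2cccc(C=O)c2)=[N:1][S:9][CH2:4]1`

`CCc1cccc([C:2]#[N+:1][S-:9])c1.CO[CH:3]=[CH2:4]>>CCc1cccc([C:2]2=[N:1][S:9][CH2:4][C@@H:3]2OC)c1`

Each of the two reactions drawn here, read from left to right, is a 1,3-dipolar cycloaddition of a nitrile sulfide to an alkene.

One group separates the two drawings: the formyl member has a formyl group on its benzene ring, and the ethyl member has an ethyl group at that very position. Everything else in the two reactions is the same. Each starts from a benzene ring carrying a nitrile sulfide chain. C2 is attached to the ring and joined by a triple bond to N1, which bears the positive charge, and N1 is bonded to S9, which bears the negative charge. The partner in both members is methyl vinyl ether, whose double bond joins C3, the carbon holding the methoxy group, to C4, the methylene end. Two bonds form in each reaction: C2-C3 and S9-C4. No bond breaks as drawn. C3-C4 drops to a single bond, and C2-N1, drawn triple at the start, is drawn double in the product. The changed group stands meta to the ring carbon holding C2, so it sits on no reacting atom and on no atom next to one, and it comes through both reactions unchanged. Each product is a neutral five-membered ring containing one nitrogen and one sulfur. Around that ring, S9 is bonded to N1 and C4, C2 keeps the substituted benzene ring, and C3 keeps the methoxy group.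

No structure is optimised anew for either level: the geometries are those of B3LYP-D3(BJ)/def2-SVP; at 1.0 kcal/mol or less a gap counts as too close to call; the numbers compared are electronic energies in the gas phase; either member's barrier starts from the separated molecules.

At B3LYP/def2-SVP the calculation gives 16.4 kcal/mol for the formyl member and 17.5 kcal/mol for the ethyl member; the formyl member's is the lower by 1.1 kcal/mol.

At B3LYP-D3(BJ)/def2-SVP one finds a barrier of 7.4 kcal/mol for the formyl member and of 8.3 kcal/mol for the ethyl member: 0.9 kcal/mol apart, and so too close to call.

Between B3LYP/def2-SVP and B3LYP-D3(BJ)/def2-SVP the two barriers move by -9.0 kcal/mol (the formyl member) and -9.2 kcal/mol (the ethyl member); the ethyl member's barrier less the formyl member's makes a gap of +1.1 kcal/mol before the change and of +0.9 kcal/mol after, a move of 0.2 kcal/mol.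

Taking the counted pairs of the class together, 522 pairs of 364 reactions, a barrier's move has a median size of 9.3 kcal/mol, a gap's move one of 0.6 kcal/mol, and eight of ten gaps move by no more than 1.8 kcal/mol; where the gap is called at B3LYP/def2-SVP, in 317 pairs, the order holds at B3LYP-D3(BJ)/def2-SVP in 227, turns in 8 and is too close to call in 82; this pair is one of those counted.

When a further pair of the class is taken up, the estimate of the gap at B3LYP-D3(BJ)/def2-SVP is the gap at B3LYP/def2-SVP, to within 1.8 kcal/mol in eight cases of ten; against a gap's 0.6 kcal/mol, a barrier's own median move is 9.3 kcal/mol: twice as much or more; none of these numbers says how accurate either level is.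

This pair's gap moves by 0.2 kcal/mol, within the 1.8 kcal/mol that eight of ten keep; the pair's order, called at B3LYP/def2-SVP, comes too close to call at B3LYP-D3(BJ)/def2-SVP.

How often such an estimate holds was counted on some computed cases of the class; for further cases it may hold less often.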